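`CCO[C@]1(C)C[C@@H:1]2[C:9](=O)[O:4][C@H:6]1[CH:3]=[CH:2]2`

Bonds to make and break, by label: C1-C9 and C6-O4 are the pair to watch in `CCO[C@]1(C)C[C@@H:1]2[C:9](=O)[O:4][C@H:6]1[CH:3]=[CH:2]2>>O=[C:9]=[O:4].CCO[C@]1(C)C[CH:1]=[CH:2][CH:3]=[CH:6]1`.

The step drawn here, read from left to right, is a retro-Diels-Alder loss of carbon dioxide from the bicyclic adduct of a 2-pyrone and an alkene.

The left side is one molecule, a bicyclic lactone with C1 and C6 as its bridgeheads. Three two-atom bridges join them: the ester link of C9 and O4, the alkene of C2 and C3, and a carbon pair made of a methylene and a fully substituted ring carbon. The right side is two molecules: carbon dioxide and a six-membered cyclohexadiene.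

Breaking list: C1-C9 breaks and C6-O4 breaks, and the ester bridge leaves as one piece. C9 keeps its carbonyl oxygen, and O4-C9 rises to a double bond, which gives carbon dioxide. Making list: no bond joins two atoms that were apart. In the ring left behind, C1-C2 rises to a double bond, C3-C6 rises to a double bond, and C2-C3 drops to a single bond.

At the reacting atoms, C1 and C6 each carry one hydrogen and are stereocentres on the left; on the right both are alkene carbons with that hydrogen still on them. The ethoxy and methyl groups stand on the ring carbon bonded to C6, and the methylene is bonded to C1.

A reaction energy here is the product side's energy less the reactant side's, taken between the separate, relaxed molecules of the two sides; a single level serves throughout, B3LYP-D3(BJ)/def2-SVP in the gas phase, for geometries and harmonic frequencies too; the class is one in which one molecule becomes two; free energies are for ideal gases at 298.15 K, each species at 1 atm. This step's reaction energy: -2.5 kcal/mol in electronic energy, -18.3 kcal/mol in free energy; the correction is -15.8 kcal/mol. One molecule ends as two, so vibration has turned into free motion: the entropy term alone comes to -13.3 kcal/mol; the rest of the correction, -2.5 kcal/mol, is zero-point energy and thermal enthalpy. Across all classes, over 8,144 computed steps in which one molecule becomes two (none larger than 24 non-hydrogen atoms), -15.1 kcal/mol is the median correction, and from -17.1 kcal/mol to -13.3 kcal/mol lie four in five; a step of an unknown class can go by this: take 15.1 kcal/mol off its electronic reaction energy, give or take 2.0 kcal/mol. That margin comes from the steps counted, most of which lose a small molecule, and does not hold for every class: many steps that split a molecule take off about 18 kcal/mol. Among 384 counted steps of this class the median correction is -15.2 kcal/mol; -15.6 kcal/mol to -14.8 kcal/mol holds four in five; this step lies under that range. The reaction energy in free energy of a further step of this class is estimated by its electronic reaction energy less 15.2 kcal/mol, the margin being 0.4 kcal/mol, that range's farthest reach from its median; it is the correction's spread that the margin measures: how accurate the reaction energy is at this level is another matter. On this step, by the count of molecules alone, -2.5 kcal/mol less 15.1 kcal/mol gives -17.6 kcal/mol, 0.7 kcal/mol from the computed -18.3 kcal/mol: inside the count's margin of 2.0 kcal/mol. The class's rule, worked likewise: -2.5 kcal/mol less 15.2 kcal/mol gives -17.7 kcal/mol, 0.6 kcal/mol from the computed -18.3 kcal/mol, outside the class's margin of 0.4 kcal/mol; the nearer estimate is the class's.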